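`[CH3:4][OH:5].COC(=O)c1ccc([C:8](C(F)F)=[O:9])cc1`

H4-C8, H5-O9, H4-C4 and O5-H5 are the bonds to be made and broken in `[CH3:4][OH:5].COC(=O)c1ccc([C:8](C(F)F)=[O:9])cc1>>[CH2:4]=[O:5].COC(=O)c1ccc([C@H:8](C(F)F)[OH:9])cc1`. The step drawn here, read from left to right, is an uncatalysed transfer of two hydrogens from an alcohol to a carbonyl group.

Which molecules carry these atoms? The alcohol is methanol, `[CH3:4][OH:5]`: C4 is its methyl carbon, bearing H4 and two further hydrogens, and O5 is its oxygen, bearing H5. The carbonyl partner is the ketone `COC(=O)c1ccc([C:8](=[O:9])C(F)F)cc1`. Its carbonyl carbon C8 is double-bonded to O9 and bears a difluoromethyl group and a benzene ring. The difluoromethyl carbon carries two fluorines and one hydrogen. The ring carries a methyl ester group at the position opposite C8. The ester group and the ring hold no labelled atom, and both are drawn alike on the two sides of the reaction.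

Which bonds go and which come? On methanol, H4-C4 breaks and O5-H5 breaks. On the ketone, H4-C8 forms and H5-O9 forms. So H4 passes from C4 to C8, and H5 passes from O5 to O9.

What becomes of the two carbon-oxygen bonds? C4-O5 rises to a double bond, and C8-O9 drops to a single bond.

What is new in the products? One product is formaldehyde, `[CH2:4]=[O:5]`, with its new double bond between C4 and O5. The other is the secondary alcohol `COC(=O)c1ccc([C@@H:8]([OH:9])C(F)F)cc1`: C8 now carries four different groups, the former H4, the hydroxyl group made of O9 and the former H5, the difluoromethyl group and the ring, and it is drawn as one enantiomer.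

Barriers from the separated molecules, in electronic energy, in the gas phase, on geometries optimised at B3LYP-D3(BJ)/def2-SVP.

Between B3LYP-D3(BJ)/def2-SVP and B3LYP-D3(BJ)/def2-TZVP this step's barrier moves by +5.9 kcal/mol: from 21.5 kcal/mol to 27.4 kcal/mol.

For that change the class's median is +5.4 kcal/mol over 51 steps computed alike; eight of ten lie between +4.7 kcal/mol and +6.1 kcal/mol; this step lies inside that span.

In eight of ten or more of these steps the class's median, added to the barrier at B3LYP-D3(BJ)/def2-SVP, gave the barrier at B3LYP-D3(BJ)/def2-TZVP to within 0.7 kcal/mol: on a next step of the class computed alike allow for that much.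

For this step too the sum came within the allowance: 26.9 kcal/mol, 0.5 kcal/mol from its barrier at B3LYP-D3(BJ)/def2-TZVP; with nothing added the two barriers lie 5.9 kcal/mol apart; this step is itself among the 51 steps counted.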